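The ring of atoms in which the bonds change can be traced through the labels of the reaction as drawn: `CC(=O)c1ccc([C:5]([O:4][CH2:6][C:2]#[CH:8])=[CH2:7])cc1>>CC(=O)c1ccc([C:5](=[O:4])[CH2:7][CH:8]=[C:2]=[CH2:6])cc1`. As drawn, from left to right, this step is a propargyl Claisen-type [3,3]-sigmatropic rearrangement to an allene.

Read along the labels of the reactant, a chain runs from C7 through C5, O4, C6 and C2 to C8. At the saddle point these reacting atoms form a ring of six atoms, closed by the forming bond C7-C8.

The reactant is an enol ether on one side of O4 and a propargyl ether on the other. C5 carries O4 and is doubly bonded to the methylene carbon C7, while O4 also holds the methylene carbon C6, which is joined to C2 of a terminal alkyne whose end is C8. The product is a ketone: C5 is doubly bonded to O4, C7 is now a methylene link between C5 and C8, and C8, C2 and C6 make up an allene with a methylene end at C6.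

Six bonds change. C7-C8 forms, joining the two ends of the chain, and O4-C6 breaks, cutting the chain at the ether oxygen. The remaining four change order as drawn: C5-O4 rises to a double bond, C6-C2 rises to a double bond, C7-C5 drops to a single bond, and C2-C8, a triple bond in the reactant, stands as a double bond in the product.

Beyond the six reacting atoms, the step bears one substituent. C5 carries a benzene ring, and that ring has an acetyl group at the position para to C5. The other reacting atoms carry hydrogen or nothing: C7 and C6 each keep two hydrogens, C8 keeps one, and C2 and O4 have none. The acetyl group and the benzene ring are drawn alike on both sides of the reaction. The product thus has two carbonyl groups para to each other on the benzene ring, and the one at C5 is new.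

Counted from the minimum at the reactant end of the path, the energies are electronic, at B3LYP-D3(BJ)/def2-SVP in the gas phase; how far a bond has come is measured by the share made of its change in Wiberg bond order from end to end of the path. 22.1 kcal/mol up to the saddle point, -28.8 kcal/mol from end to end of the path. The saddle point has C7-C8 at 2.05 Å (bond order 0.42) and O4-C6 at 1.63 Å (bond order 0.67). 35%: so far, on the mean, the two forming and breaking bonds have come at the saddle point; over 190 steps of the class, computed alike, the median is 38%, and the middle eight tenths run from 35% to 41%: this step lies at the lower edge of that span, within a point of its end. Up to a reaction energy of -24.2 kcal/mol, their median, these steps make up the more downhill half, with saddle points at a median of 37%; the other half at 40%: in this class the bonds have come less far at the saddle points of the more downhill steps; this step is of the more downhill half. Beside two other classes computed alike, from the most downhill on, each with its median reaction energy and the median of how far the bonds have come at its saddle points: 52 steps of the kind a hydroboration of an alkyne by a free monomeric borane, boron and hydrogen adding to one side over four centres: -48.6 kcal/mol, 28%; this step's own class, 190 steps: -24.2 kcal/mol, 38%; 183 steps of the kind a 1,5-shift of an acyl group between the two oxygens of an enol ester of a 1,3-dicarbonyl compound: +0.3 kcal/mol, 50%. Within 3 points of the median of this step's class: there lie eight of ten or more of its steps, and so much a next step of the class has to allow for; less far the more downhill that next step is.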